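`[H]/N=[c:6]1/[o:1][cH:8]n[n:5]1C`

Notes to self on the ring of reacting atoms: at the saddle point O1, C6, N5 and C8 form a ring of four atoms, and every bond that changes lies in it. The whole step is `[H]/N=[c:6]1/[o:1][cH:8]n[n:5]1C>>C[N:5]1N=[CH:8]1.N=[C:6]=[O:1]`.

Reading the reactant `[H]/N=[c:6]1/[o:1][cH:8]n[n:5]1C` as drawn: a five-membered ring holds O1, C8, an unlabelled nitrogen, N5 and C6. N5 carries the methyl group, and C6 carries the imine nitrogen outside the ring. C6 is bonded to both O1 and N5, and C8 is bonded to O1.

What has to happen to reach `C[N:5]1N=[CH:8]1` and `N=[C:6]=[O:1]`? C8-O1 breaks and N5-C6 breaks, which frees C6 and O1 as one fragment along with the imine nitrogen. C6-O1 rises to a double bond in that fragment. N5-C8 forms, and with the unlabelled nitrogen already joined to both atoms a three-membered ring closes.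

All stationary points were optimised at B3LYP-D3(BJ)/def2-SVP; the other levels are single points on those structures. Open questions for later: how high is the barrier at the level of the optimisation? What do the other two levels give for it? What does the dispersion term do to it?

Convention for these notes: energies are given in electronic energy at B3LYP-D3(BJ)/def2-SVP in the gas phase, unless something else is named, and a barrier is counted from the minimum at the reactant end of the path.

Barriers, taken with one name after another: with the saddle point and the minima on both sides kept as optimised at B3LYP-D3(BJ)/def2-SVP, the barrier in electronic energy above the minimum at the reactant end of the path in the gas phase comes to 86.1 kcal/mol at B3LYP-D3(BJ)/def2-SVP, 86.1 kcal/mol at B3LYP/def2-SVP and 82.2 kcal/mol at ωB97M-V/def2-TZVP.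

Reaction energies next. At the level of the optimisation the step has a reaction energy of 50.1 kcal/mol in electronic energy between the minima at the two ends of the path at B3LYP-D3(BJ)/def2-SVP in the gas phase. Leaving the dispersion term out, I note a reaction energy of 48.3 kcal/mol in electronic energy between the minima at the two ends of the path at B3LYP/def2-SVP//B3LYP-D3(BJ)/def2-SVP in the gas phase. The third level yields a reaction energy of 48.5 kcal/mol in electronic energy between the minima at the two ends of the path at ωB97M-V/def2-TZVP//B3LYP-D3(BJ)/def2-SVP in the gas phase.

Now the shifts, same order. On the dispersion term: at B3LYP-D3(BJ)/def2-SVP, in electronic energy, the D3(BJ) dispersion term moves the barrier, counted from the minimum at the reactant end of the path, by 0.1 kcal/mol, which counts as about the same. For the third level: set against B3LYP-D3(BJ)/def2-SVP, ωB97M-V/def2-TZVP//B3LYP-D3(BJ)/def2-SVP lowers the barrier, counted from the minimum at the reactant end of the path, by 3.9 kcal/mol, both in electronic energy in the gas phase.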